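Let me work through this one slowly. The forecaster's first thought was that the six reacting atoms would pass through one ring while the bonds shift around it. I start from `C[Si](C)(C)/[CH:6]=[CH:7]\[O:8][CH2:4]/[CH:1]=[CH:2]/C` and want to reach `C[Si](C)(C)[C@H:6]([C@@H:2](C)[CH:1]=[CH2:4])[CH:7]=[O:8]`. I read the bonds off the drawing. C6-C2 forms. O8-C4 breaks. C7-O8 rises to a double bond. C4-C1 rises to a double bond too. C6-C7 drops to a single bond, and C1-C2 drops to a single bond. The trimethylsilyl group stands on C6. A methyl group stands on C2. Both ends of the new bond carry a substituent. The ring of reacting atoms has six members, and the arrangement asked about is the boat.

Now the forecast, step by step. The forecaster reasoned that the boat sets the two three-atom fragments eclipsed over each other. It reasoned that this would bring the fragments and their substituents into repulsive contact. The boat should therefore cost extra energy. The forecaster thought that the silyl group on C6 and the methyl group on C2 would press against each other and push the barrier up further. The forecaster argued that silicon could stabilise negative character on C6 as the carbon-oxygen bond loosens. From that it expected a stretched breaking bond and a forming bond somewhat longer than in a plain ether of this kind. The methyl group on C2 was thought to favour bond breaking mildly. In the forecaster's view the saddle point would be central.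

I commit to geometry as my opening question. How wide is the gap where the new carbon-carbon bond closes? The optimised saddle point has C6-C2 at 2.52 Å at the transition state. The forecast of 2.30 Å for C6-C2 is 0.22 Å shorter than the calculated value. For scale, the finished bond is C6-C2 at 1.55 Å at the product end of the path.

Next the carbon-oxygen bond. It starts as O8-C4 at 1.41 Å at the reactant end of the path. At the top of the path I find O8-C4 at 2.03 Å at the transition state. The forecast of 1.97 Å for O8-C4 is 0.06 Å shorter than the calculated value and counts as a hit.

Lengths done. Now I ask how far each bond has come. A convention is needed here: the charges are IAO charges and the bond orders are of Wiberg's kind, in the IAO basis, at B3LYP-D3(BJ)/def2-SVP. In those terms C6-C2 has made 25% of its change in bond order at the transition state. On the other side of the ring, O8-C4 has made 63% of its change in bond order. Averaging is the next step, and the two forming and breaking bonds have made 44% of their change in bond order on average. On where the saddle point lies: the blind forecast that the transition state would be central holds: the saddle point is central.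

The energy remains. How high is the climb? One statement before any value: barriers are counted from the reactant at its lowest located minimum; unless something else is named they are given in electronic energy, in the gas phase, at ωB97M-V/def2-TZVP//B3LYP-D3(BJ)/def2-SVP. With that fixed, the calculation yields a barrier of 37.7 kcal/mol in electronic energy above the reactant at its lowest located minimum at ωB97M-V/def2-TZVP//B3LYP-D3(BJ)/def2-SVP in the gas phase. Against this number, the blind forecast of 34.0 kcal/mol for the barrier in electronic energy above the reactant at its lowest located minimum at ωB97M-V/def2-TZVP//B3LYP-D3(BJ)/def2-SVP in the gas phase lies 3.7 kcal/mol under the calculated value.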